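What happens at the atoms of this step, and how high is its barrier?

Look at which groups sit on the reacting atoms in the reaction as drawn: `[H]/N=C\[C:9](=[N:5]/[H])[CH:1](/[C:7](C)=N/[H])[NH2:6]>>[H]/N=C\[C:9]([NH2:5])(/[C:7](C)=N/[H])/[CH:1]=[N:6]/[H]`. A class means here the same pattern of bonds that form, break or change their order, between the same elements; its members are steps of two public data sets, computed anew.

Take the reactant, `[H]/N=C\[C:9](=[N:5]/[H])[CH:1]([NH2:6])/[C:7](C)=N/[H]`, group by group. It is an open chain with no ring, and it has three imine groups and one amino group. C1 is the carbon in the middle of the action: it bears one hydrogen, the amino nitrogen N6, and the two carbons C7 and C9. N6 has two hydrogens, and one of them is H6. C7 bears a methyl group and a double bond to an imine nitrogen, which has one hydrogen. C9 has a double bond to N5, which also has one hydrogen, and it bears a further imine group, a carbon with one hydrogen and a double bond to a nitrogen with one hydrogen.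

Two bonds form and two break. C1-C7 breaks and C9-C7 forms, which hands C7, with its methyl group and its imine nitrogen, from C1 over to C9. N6-H6 breaks and N5-H6 forms, which hands H6 from N6 over to N5. C1-N6 rises to a double bond, and C9-N5 drops to a single bond. C1 and C9 remain bonded to each other. At the saddle point the reacting atoms form a ring of six atoms, running C9, C7, C1, N6, H6, N5.

The product, `[H]/N=C\[C:9]([NH2:5])(/[CH:1]=[N:6]/[H])/[C:7](C)=N/[H]`, is an isomer of the reactant with a new amino group on C9, which now has four single bonds, and a new imine group at C1.

Barriers from the minimum at the reactant end of the path, in electronic energy, in the gas phase, on geometries optimised at B3LYP-D3(BJ)/def2-SVP. -0.3 kcal/mol: by so much this step's barrier moves from B3LYP/def2-SVP, 51.8 kcal/mol, to B3LYP-D3(BJ)/def2-SVP, 51.5 kcal/mol. The class's own record, 42 steps computed alike: a median move of -0.8 kcal/mol, eight of ten from -2.1 kcal/mol to +0.1 kcal/mol: this step lies inside that span. Add the class's median to a barrier at B3LYP/def2-SVP: in eight of ten or more of these steps the sum lay within 1.3 kcal/mol of the barrier at B3LYP-D3(BJ)/def2-SVP; on a next step of the class allow for as much. On this step itself 51.8 kcal/mol with the median added gives 51.0 kcal/mol, 0.5 kcal/mol from the 51.5 kcal/mol at B3LYP-D3(BJ)/def2-SVP: within that allowance; taken as it is, the barrier at B3LYP/def2-SVP misses that at B3LYP-D3(BJ)/def2-SVP by 0.3 kcal/mol; this step is itself among the 42 steps counted.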